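The bonds to be made and broken stand in the labelled reaction `COC(=O)c1ccc(/[CH:5]=[CH:7]/[CH2:9][O:1][C:4]#[N:6])cc1>>COC(=O)c1ccc([C@@H:5]([CH:7]=[CH2:9])[N:6]=[C:4]=[O:1])cc1`: N6-C5 is to form and O1-C9 is to break. The step drawn here, read from left to right, is a [3,3]-sigmatropic rearrangement of an allylic cyanate or thiocyanate to an isocyanate or isothiocyanate.

The reactant is a benzene ring with two substituents para to each other: a methyl ester group and an unsaturated chain that ends in a cyanate. The chain starts at C5, a carbon bonded directly to the ring and bearing one hydrogen. C5 is joined to C7 by a double bond, drawn trans, and C7 is bonded to the methylene carbon C9. C9 carries O1, O1 carries C4, and C4 ends in a triple bond to N6, so the cyano group sits on oxygen. The labelled atoms thus run as one open chain, C5, C7, C9, O1, C4, N6, with C5 and N6 as its two ends. At the saddle point these reacting atoms form a ring of six atoms.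

Four further bonds change in order. C7-C5 drops to a single bond, and C9-C7 rises to a double bond. N6-C4 drops from a triple to a double bond, and C4-O1 rises to a double bond. In the product, the new bond N6-C5 places the isocyanate nitrogen on the carbon next to the ring. C5 now bears the aryl group, one hydrogen, a vinyl group made up of C7 and C9, and N6; these four different groups make it a stereocentre, drawn as one configuration. C9 is now a methylene end, and O1 is bonded to C4 alone. The ring and the methyl ester group are drawn unchanged on both sides.

Electronic energies in the gas phase, barriers from the reactant at its lowest located minimum; both levels on geometries from B3LYP-D3(BJ)/def2-SVP. 16.1 kcal/mol at B3LYP/def2-SVP, 13.5 kcal/mol at B3LYP-D3(BJ)/def2-SVP: this step's barrier moves by -2.6 kcal/mol between the two. Eight of ten of the 165 steps of its class computed alike show a move between -2.7 kcal/mol and -0.8 kcal/mol, with a median of -1.8 kcal/mol: this step lies inside that span. For a next step of this class computed alike: add the class's median to the barrier at B3LYP/def2-SVP and allow for 1.0 kcal/mol: in eight of ten or more of these steps the sum lay that near the barrier at B3LYP-D3(BJ)/def2-SVP. This step's own sum, 14.3 kcal/mol, misses its barrier at B3LYP-D3(BJ)/def2-SVP by 0.8 kcal/mol: within the allowance; without the median added the miss is 2.6 kcal/mol; this step is one of the 165 steps counted.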